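The bonds that have to be made and broken are read from the drawn reaction, `C/[C:3](=[N:5]\C1CC1)[N-:4][N+:9]#[C:2]c1cccc(Cl)c1>>C[c:3]1[n:5](C2CC2)[c:2](-c2cccc(Cl)c2)[n:9][n:4]1`. The step drawn here, read from left to right, is a ring closure of an N-imidoyl nitrile imine to a 4H-1,2,4-triazole. C2-N5 is the one bond that forms, and no bond breaks. The reactant is an open chain of five atoms, running N5, C3, N4, N9, C2, and the two ends of this chain are the atoms that join. C3 carries a methyl group and is double-bonded to N5, which carries a cyclopropyl group. C3 is singly bonded to N4, which has a formal negative charge. N4 is singly bonded to N9, which has a formal positive charge and is triple-bonded to C2. C2 carries a phenyl ring with a chlorine at the meta position. C3-N5 drops to a single bond. N4-C3 rises to a double bond. C2-N9 drops from a triple to a double bond. The new bond closes a five-membered ring of C2, N5, C3, N4 and N9, and the product carries no formal charge on N4 or N9. N5 now bears three carbons: C2, C3 and the cyclopropyl carbon. C2 now bears N5, N9 and the chlorophenyl ring. In the steps of this class one molecule passes through the saddle point; either barrier is a height above the reactant at its lowest located minimum; energies, harmonic frequencies and geometries are from B3LYP-D3(BJ)/def2-SVP, the gas ideal, 1 atm, 298.15 K. The Gibbs free energy of activation is the electronic barrier plus the changes in zero-point energy and thermal enthalpy, plus the entropy term, which is minus the temperature times the change in entropy. On this step a correction of +0.6 kcal/mol links the electronic barrier, 4.8 kcal/mol, to the barrier in free energy, 5.4 kcal/mol. The entropy term alone comes to +1.5 kcal/mol: a single molecule keeps its translation and nearly all its rotation on the way to the saddle point. Four in five corrections among 65 counted steps of this class fall between 0.0 kcal/mol and +1.2 kcal/mol; the median is +0.6 kcal/mol; the step told here lies inside that range. An estimate for a further step of the class: its electronic barrier and 0.6 kcal/mol on top, give or take 0.6 kcal/mol; at least four counted steps in five bear that out. For this step the sum is 5.4 kcal/mol, the computed barrier 5.4 kcal/mol: a gap of 0.0 kcal/mol, inside the margin.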